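Student: Looking only at the two drawn structures, how high would you put the barrier of this ring closure, and how does that compare with what the calculation gives?

Let me answer by way of a forecaster who saw nothing but the structures. The forecaster reasoned that the three nitrogen atoms of one molecule would span the two alkene carbons of the other in a single event. The forecaster judged that neither molecule would offer the other a good electronic match. It thought that the methoxymethyl group should do little for the alkene, and that the tert-butyl group should bring no withdrawal of electrons. The forecaster argued that the chain of three nitrogens would have to bend before it could reach both carbons, and that this bending should be costly. A sluggish reaction was therefore expected, and the guessed barrier was set accordingly.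

On the geometry, the forecaster reasoned that the nitrogen carrying the tert-butyl group would have the harder approach, because its carbon partner also carries the methoxymethyl group. The bond between the two unsubstituted ends was expected to be the shorter of the two new bonds at the transition state. The forecaster assumed that the reaction would release little energy, and it thought that the new bonds would still be long and the nitrogen chain only partly bent. From this the forecaster concluded that the transition state should lie in the middle of the path.

Now to the structures themselves. The whole change is `CC(C)(C)[N:4]=[N+:1]=[N-:7].COC[CH:6]=[CH2:9]>>COC[C@H:6]1[N:4](C(C)(C)C)[N:1]=[N:7][CH2:9]1`. To fix the names, partner A is `CC(C)(C)[N:4]=[N+:1]=[N-:7]`, which bears N1, N4 and N7, and partner B is `[CH2:9]=[CH:6]COC`, which bears C6 and C9. N4 carries the tert-butyl group and N7 is the free end of the chain. C6 carries the methoxymethyl group and C9 is the methylene end. N4-C6 forms and N7-C9 forms, so a ring of five atoms closes, made up of N4, N1, N7, C9 and C6. C6-C9 and N1-N4 each drop to a single bond in the product `COC[C@@H]1CN=NN1C(C)(C)C`.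

What does the saddle point look like? The calculation gives 2.17 Å for N4-C6 and 2.08 Å for N7-C9 at the transition state. In the finished ring it gives N4-C6 at 1.47 Å at the product end of the path and N7-C9 at 1.48 Å. Before going on to how far the bonds have come, a word on definitions: the charges are IAO charges and the bond orders are of Wiberg's kind, in the IAO basis, at B3LYP-D3(BJ)/def2-SVP. According to the calculation, N4-C6 has made 33% of its change in bond order at the transition state, and N7-C9 has made 40% of its change in bond order. The calculation also finds that on average the two forming bonds stand at 37% of their change in bond order. It assigns a synchronicity of 0.90 at the transition state, and along the path the bonds change in one stage.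

Does either molecule hand electrons to the other? In the calculation, the gap from the HOMO of partner B to the LUMO of partner A at B3LYP-D3(BJ)/def2-SVP, 6.3 eV, is smaller than the gap from the HOMO of partner A to the LUMO of partner B at B3LYP-D3(BJ)/def2-SVP, 7.0 eV. The charges go the same way, in that partner A has taken up 0.07 e of charge at the transition state.

Now the question of height can be taken up, and a convention is needed: the level is ωB97M-V/def2-TZVP//B3LYP-D3(BJ)/def2-SVP in the gas phase and the energies are given in electronic energy, unless something else is named; a barrier is counted from the separated molecules. The calculation gives a barrier of 19.5 kcal/mol in electronic energy above the separated molecules at ωB97M-V/def2-TZVP//B3LYP-D3(BJ)/def2-SVP in the gas phase. How much hangs on the method chosen? The calculation finds that on this one geometry the barrier in electronic energy above the separated molecules in the gas phase comes to 12.3 kcal/mol at B3LYP-D3(BJ)/def2-SVP, 17.8 kcal/mol at M06-2X/def2-SVP, 14.4 kcal/mol at ωB97M-V/def2-SVP, 16.1 kcal/mol at ωB97X-D/def2-SVP and 19.5 kcal/mol at ωB97M-V/def2-TZVP. For the whole reaction it gives a reaction energy of -29.5 kcal/mol in electronic energy between the separate, relaxed molecules of the two sides at ωB97M-V/def2-TZVP//B3LYP-D3(BJ)/def2-SVP in the gas phase. At this level the reaction releases more energy than the forecaster assumed.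

That leaves the guesses, one at a time. On the bond at the substituted ends: the blind forecast of 2.30 Å for N4-C6 at the transition state came out 0.13 Å too long, which counts as a hit. On the bond at the free ends: the forecast of 2.12 Å for N7-C9 came out 0.04 Å too long, which counts as a hit. On the height of the climb: the blind forecast of 25.0 kcal/mol for the barrier in electronic energy above the separated molecules at ωB97M-V/def2-TZVP//B3LYP-D3(BJ)/def2-SVP in the gas phase came out 5.5 kcal/mol too high. On where the saddle point lies along the path: the blind forecast that the transition state would be central does not hold: the transition state is early.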